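Let us begin with what the forecaster could see: the structures, the bonds that change, the method and medium named, and the question asked. What it could not see is any number from the calculation. So we put on the board exactly what it had: `c1(ccc([N+]([O-])=O)cc1)-c1c(Cc2cccc(c2)Cl)[c:5]([O-:8])n(n1)C(N)=S.C(=C)[CH2:2][Br:3]>>c1(ccc(cc1)-c1nn(C(N)=S)[c:5](c1Cc1cccc(c1)Cl)[O:8][CH2:2]C=C)[N+]([O-])=O.[Br-:3]`.

The drawing shows a substitution of halide by an aryloxide.

On the left, O8 bears the formal negative charge and sits on C5 of the substrate, and C2 of the allyl bromide carries Br3. On the right, O8-C2 is the new bond, C2-Br3 is lost, and Br3 stands alone as bromide.

How would somebody reason from that drawing alone? The forecaster pictured O8 attacking C2 with bromide leaving from the opposite side. The forecaster reasoned that the anion would sit against the allyl bromide at the reference point, so the barrier should measure only the cost of the displacement itself. The forecaster judged O8 to be a weak nucleophile on the partly mistaken premise that its charge should spread through the ring, into the thiocarbamoyl group and on into the nitrophenyl ring; resonance carries that charge only to the benzyl-bearing carbon and the unsubstituted ring nitrogen, and not into the nitrophenyl ring. The forecaster expected the vinyl group to lower the cost at C2. It also expected the tightening of the pair to cost little entropy. The forecaster weighed these effects and guessed a value for the barrier. For the geometry, the forecaster reasoned that a weak nucleophile would need the carbon-bromine bond strongly stretched at the saddle point. The forecaster guessed one length for that stretched bond and one for the forming O8-C2.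

Now we turn to the calculation.

Both energies and geometries rest on a neural network potential, OrbMol v2.

Gas-phase free energy (Grimme's treatment of low modes, 1 atm and 298 K) is meant, measured from the complex of both partners, save where noted.

How high is the climb? We write up a 25.9 kcal/mol barrier. The path was traced from a single initial conformer.

The blind guess of 14.0 kcal/mol for the barrier lies 11.9 kcal/mol under the calculated value.

The bonds at C2 come next, and we need one convention for them: bond orders (Wiberg) and charges are from GFN2-xTB. At the saddle point we find O8-C2 with a bond order of 0.44 in the transition structure, and beside it C5-O8 with a bond order of 1.23.

For the new bond, our reference on the board is O8-C2 at 1.44 Å in the path's last minimum. The saddle point has O8-C2 measuring 1.88 Å in the transition state, and the forecast of 2.02 Å for O8-C2 is 0.14 Å longer than the calculated value.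

On the bromide side we find C2-Br3 with a bond order of 0.30. The three atoms at the reacting carbon show O8-C2-Br3 at 165° in the transition structure. We open the leaving bond with a C2-Br3 length of 1.97 Å at the path's start. Against that stands C2-Br3 at 2.66 Å at the saddle: the guess of 2.40 Å for C2-Br3 is 0.26 Å shorter than the calculated value. The potential stands in for ωB97M-V/def2-TZVPD.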